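Let us take this case slowly, starting with what you can read straight off the drawings. One partner is `[CH:8]#[N+:6][CH2-:5]`, three heavy atoms in a row: C8 carries one hydrogen and is drawn with a triple bond to N6, N6 bears the formal positive charge, and C5 is a methylene end with the formal negative charge. The other partner is `C=CC(=O)[CH:2]=[CH2:3]`, a ketone whose carbonyl carbon carries a vinyl group on each side. Only one of these vinyl groups reacts. In it, C2 is the carbon joined directly to the carbonyl carbon, and C3 is the terminal methylene carbon. With the labels in place the whole change is `[CH:8]#[N+:6][CH2-:5].C=CC(=O)[CH:2]=[CH2:3]>>C=CC(=O)[C@H:2]1[CH:8]=[N:6][CH2:5][CH2:3]1`.

What has to happen? Compare the two sides. In the product `C=CC(=O)[C@H:2]1[CH:8]=[N:6][CH2:5][CH2:3]1`, C8 is joined to C2 and C5 is joined to C3, so a five-membered ring has closed, made of C2, C8, N6, C5 and C3. The bonds C8-C2 and C5-C3 are new bonds. The bond C2-C3 drops to a single bond, and C8-N6 drops from a triple to a double bond. The carbonyl group and the other vinyl group are drawn the same on both sides and end up as a substituent on C2, which becomes a stereocentre. The calculation describes the carbonyl group in the transition state as s-cis to the reacting C2-C3 double bond.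

That leaves you with questions the drawings cannot settle. Where along the path does the transition state lie? How high is it? How far have the two new bonds come at a given point? And does the path run through in one go?

You need conventions for this. For the bonds, the bond orders are of Wiberg's kind, in the IAO basis and the charges are IAO charges. For the energies, energies are given in electronic energy at B3LYP-D3(BJ)/def2-SVP in the gas phase, unless something else is named, and a barrier is counted from the complex of the two partners.

Now walk from the reactant end. Where is the saddle point? In the calculation the transition state lies at 29% of the stretch of the path in which the bonds change, and judged by how far the bond changes have come, the transition state is early. How high is it? For the path itself the calculation gives a 4.5 kcal/mol barrier in electronic energy above the complex of the two partners at B3LYP-D3(BJ)/def2-SVP in the gas phase. On the same geometries the second method gives a 5.8 kcal/mol barrier in electronic energy above the complex of the two partners at ωB97M-V/def2-TZVP//B3LYP-D3(BJ)/def2-SVP in the gas phase.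

Past the saddle point, keep your eye on the two carbon-carbon contacts, the one at the carbon next to the carbonyl group and the one at the terminal carbon. In the middle of the stretch you find that at 51% of the stretch of the path in which the bonds change the electronic energy at B3LYP-D3(BJ)/def2-SVP in the gas phase is 2.6 kcal/mol below the complex of the two partners, with C8-C2 at 2.35 Å (bond order 0.38), C5-C3 at 2.04 Å (0.63).

When does each contact pass the midpoint of its own change? Computed along the path, C5-C3 reaches half of its change at 44% of the stretch of the path in which the bonds change, and C8-C2 reaches half of its change at 60% of that stretch.

Is there any stop on the way? As the calculation has it, the path runs in one stage.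

Finally, go on toward the product end and look at the same two distances again, now inside what is drawn as the ring. There, at 96% of the stretch of the path in which the bonds change the electronic energy at B3LYP-D3(BJ)/def2-SVP in the gas phase is 52.0 kcal/mol below the complex of the two partners, with C8-C2 at 1.74 Å (bond order 0.85), C5-C3 at 1.58 Å (0.97).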